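In `[H]/[N:3]=[C:4](/[CH:8]=[CH:1]\C)[NH2:5]>>C[C@@H:1]([CH:8]=[C:4]=[NH:3])[NH2:5]`, N5-C1 forms. C4-N5 breaks. The steps of one class all share one pattern of changing bonds between the same elements; in this step a carbon-nitrogen bond forms, a carbon-nitrogen bond breaks, a carbon-carbon single bond becomes a double bond and a carbon-carbon double bond becomes a single bond; the members are steps that start from one molecule, taken from two public data sets and computed anew. For the class it counts which bonds change and which of them share an atom, nothing else in the molecule; no member has more than 9 non-hydrogen atoms. The reactant is an amidine on an open carbon chain, with no ring as drawn. C4 carries three partners: the amino nitrogen N5 with its two hydrogens, the imine nitrogen N3 with its one hydrogen, and C8. C8 bears one hydrogen and is double-bonded to C1, and C1 bears one hydrogen and the methyl group. The amino group starts on C4 and ends on C1, with C8 lying between these two carbons. In the same step C8-C1 drops to a single bond and C4-C8 rises to a double bond. At the saddle point N5, C4, C8 and C1 form a ring of four atoms, and N3 lies outside it. The product is a ketenimine: C4 now bears two double bonds, one to C8 and one to N3. C1 now bears the amino group, the methyl group, one hydrogen and C8 through single bonds, and it is drawn as a stereocentre. In this class one molecule passes through the saddle point; its barriers here are measured from the minimum at the reactant end of the path, at B3LYP-D3(BJ)/def2-SVP, gas phase, on that level's own geometries and harmonic frequencies. Vibrations keep half a quantum each even at absolute zero: the zero-point energy; its change on the way to the saddle point goes into the barrier. A correction of -1.9 kcal/mol leads from this step's barrier of 67.1 kcal/mol in electronic energy to 65.2 kcal/mol with zero-point energy. Over 165 counted steps of the class: a median correction of -1.8 kcal/mol, -2.9 kcal/mol to -1.1 kcal/mol for four in five; this step's correction lies inside that range. With only the electronic barrier of a further step in hand: take off 1.8 kcal/mol, keep 1.1 kcal/mol as margin; at least four of five counted steps lay inside. Checked on this step itself: 65.3 kcal/mol from the rule, 65.2 kcal/mol from the calculation, a distance of 0.1 kcal/mol, inside the margin.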